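How far along its path does the saddle point of this step lie, and does the step go with others of its kind?

Let us begin with the drawing and with what sits on the reacting atoms: `CO[C:5](=O)[C@@:8]1(C)[CH:6]=[CH:7][CH:3]=[C:4]1CC#N>>CO[C:5](=O)[C@@:4]1(CC#N)[C:8](C)=[CH:6][CH:7]=[CH:3]1`. The ring has five members, all of them carbon, and two double bonds. In the reactant, C8 is a ring carbon with four carbon neighbours. It carries a methyl group and the ester group, and the ring atoms C4 and C6 stand on either side of it. The carbonyl carbon of that ester group is C5, which also bears a methoxy group and a doubly bonded oxygen. C4 carries a cyanomethyl group, a methylene linking the ring to the cyano group, and it holds a double bond to C3. The other double bond of the ring joins C6 and C7. Each of C3, C6 and C7 bears one hydrogen.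

In the product, the roles of C4 and C8 are exchanged. C4 is now the ring carbon with four carbon neighbours, carrying the ester group and the cyanomethyl group. C8 still bears its methyl group, and it stands in a double bond to C6. Reactant and product hold the same atoms, joined in a different way.

The step drawn here, read from left to right, is a [1,5]-sigmatropic shift of an acyl group around a cyclopentadiene ring.

What has to change? One bond breaks and one bond forms, and both of them end at C5: C5-C8 breaks and C5-C4 forms. The ester group keeps all its own bonds, so the methoxy group and the carbonyl oxygen travel with C5. The methyl group stays on C8, and the cyanomethyl group stays on C4. The double bonds of the ring shift in the same step. C8-C6 rises to a double bond, and so does C3-C7. C4-C3 drops to a single bond, and so does C7-C6. Count the double bonds of the ring on each side of the arrow and you find two in the reactant and two in the product. C5 is the atom that changes partners: it is bound to C8 on the left of the arrow and to C4 on the right.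

How far a bond has come means the share that it has made of its change in Wiberg bond order between the path's two ends; energies are electronic, at B3LYP-D3(BJ)/def2-SVP, in the gas phase, counted from the minimum at the reactant end of the path. The barrier comes to 30.1 kcal/mol, the reaction energy to -0.2 kcal/mol. The saddle point has C5-C4 at 1.92 Å (bond order 0.41) and C5-C8 at 1.94 Å (bond order 0.40). At the saddle point the two forming and breaking bonds have come 50% of their way on the mean; its class, 97 steps computed alike, has a median of 50%, with eight of ten from 48% to 52%: this step lies inside that span. Of these steps the half with a reaction energy of -1.7 kcal/mol or under has its saddle points at a median of 49%, the other half at 50%: within a point of each other: in this class the two halves do not part; this step is of the half with the higher reaction energies. Over 116 classes computed alike the classes' saddle points lie at a median of 27% in the most downhill third of the classes, by their median reaction energies (-107.7 kcal/mol to -31.9 kcal/mol), of 40% in the middle third and of 51% in the third at the uphill end (-6.0 kcal/mol to +37.8 kcal/mol); this step's class, at -1.7 kcal/mol, stands in the last third; for related steps textbooks know this direction, the more downhill the earlier the saddle point, as the Hammond postulate. Eight of ten or more of the steps of this step's class keep within 2 points of its median; allow for as much on a next step of the class.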